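Which bonds change in this step, and where does its barrier stand among the steps of its class? In `C[O:4][C@@:8]1(COC(F)(F)F)[N:1]=[N:7]1>>C[O:4][C:8]COC(F)(F)F.[N:1]#[N:7]`, C8 bears a methoxy group through O4 and a methylene group joined to a trifluoromethoxy group. As drawn, from left to right, this step is a loss of dinitrogen from a diazirine to a carbene. The reactant `C[O:4][C:8]1(COC(F)(F)F)[N:1]=[N:7]1` is a three-membered ring of C8, N1 and N7, with N1-N7 drawn as a double bond. The four neighbours of C8 are O4, the methylene carbon, N1 and N7, and none of them is a hydrogen. C8-N1 breaks and C8-N7 breaks in the same step; these are the two bonds that tie the nitrogen pair to carbon. N1 and N7 leave as the dinitrogen molecule `[N:1]#[N:7]`, in which N1-N7 is drawn as a triple bond. The other product, the carbene `C[O:4][C:8]COC(F)(F)F`, has C8 with two neighbours, O4 and the methylene carbon. No bond between two new partners forms in the drawing, and every species is drawn without a formal charge. The structures are the gas-phase ones throughout, and a solvent model is laid on them in single-point calculations; barriers are told in electronic energy, at B3LYP-D3(BJ)/def2-SVP; each barrier stands above the reactant at its lowest located minimum. For this step the calculation gives a barrier of 23.6 kcal/mol in a conductor-like polarizable continuum model of acetonitrile and of 23.9 kcal/mol in the SMD (solvation model based on density) continuum model of acetonitrile; the shift with the change of model is +0.3 kcal/mol. Looking at all 105 counted steps of this class, the shift of the barrier has +0.6 kcal/mol as its median and +0.1 kcal/mol to +1.0 kcal/mol as the span of eight in ten; this step, itself counted, lies within that span. For a further step that belongs to this class, the barrier in the SMD model of acetonitrile is estimated as the one in the conductor-like model of acetonitrile plus 0.6 kcal/mol, plus or minus 0.5 kcal/mol, the farthest that the span runs from its median; the margin speaks of the shift alone and leaves open whether either model is right; more than half of the median shift is margin here (0.5 kcal/mol of 0.6 kcal/mol): the direction carries to a further step, the size much less so. With this step's own numbers the rule reads 23.6 kcal/mol plus 0.6 kcal/mol, or 24.2 kcal/mol; in the SMD model of acetonitrile the calculation finds 23.9 kcal/mol, and that leaves 0.3 kcal/mol, inside the margin; the barrier in the conductor-like model of acetonitrile, left as it is, lies just as far from the value computed in the SMD model of acetonitrile, 0.3 kcal/mol.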